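A: The forecaster had the structures, the bonds that change, the level and the medium. It had no number from the calculation.

B: Then put the structures down.

A: The step as drawn runs `CO/[CH:3]=[CH:1]/[C:9](C(F)(F)F)=[CH:2]\[CH3:8]>>CO[CH2:3]/[CH:1]=[C:9](/C(F)(F)F)[CH:2]=[CH2:8]`.

B: Read it for me, atom by atom.

A: On the left, C8 is a methyl carbon that carries H8 and is joined to C2. C2-C9 is a double bond, C9-C1 a single bond and C1-C3 a double bond. C9 bears the trifluoromethyl group and C3 the methoxy group. On the right, the former H8 sits on C3: H8-C8 breaks and H8-C3 forms. C8-C2 and C9-C1 rise to double bonds, while C2-C9 and C1-C3 drop to single bonds. As drawn, from left to right, this step is a [1,5]-sigmatropic hydrogen shift.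

B: What did the forecaster make of the two groups?

A: It reasoned that the methoxy group made the reactant an electron-rich enol ether. It argued, mistakenly, that the oxygen was conjugated through the diene to the trifluoromethyl group; the oxygen's lone pair donates to C1 and C2, not to C9, which bears that group. That supposed push-pull conjugation was thought to stabilize the reactant. The forecaster assumed that the product lost this conjugation.

B: And the new vinyl end of the product?

A: The forecaster judged it less stabilized than the internal alkene it replaced. From both points it expected a modestly endothermic step. The barrier should then sit a little above that of an unsubstituted pentadiene shift.

B: What transition state did that lead to?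

A: The forecaster pictured H8 roughly midway between C8 and C3. Both partial bonds should be stretched beyond a normal carbon-hydrogen bond. A step that climbs should move the transition state slightly toward product. H8-C3 would then be a little shorter than in a symmetric case, and H8-C8 would be a little longer.

B: Does that lean leave the position central?

A: The forecaster concluded that H8-C3 and H8-C8 would stay close to each other and that the position would be central.

B: Now the calculation. What about the energies?

A: For the energies that come, unless something else is named, barriers are counted from the reactant at its lowest located minimum and given in electronic energy, in the gas phase, at ωB97M-V/def2-TZVP//B3LYP-D3(BJ)/def2-SVP. For the whole step the calculation arrives at a reaction energy that comes to 8.8 kcal/mol in electronic energy between the reactant and the product, each at its lowest located minimum at ωB97M-V/def2-TZVP//B3LYP-D3(BJ)/def2-SVP in the gas phase. The climb comes out as a 42.5 kcal/mol barrier in electronic energy above the reactant at its lowest located minimum at ωB97M-V/def2-TZVP//B3LYP-D3(BJ)/def2-SVP in the gas phase. The blind forecast of 38.0 kcal/mol for the barrier in electronic energy above the reactant at its lowest located minimum at ωB97M-V/def2-TZVP//B3LYP-D3(BJ)/def2-SVP in the gas phase proved 4.5 kcal/mol too low.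

B: Take the bond that breaks.

A: The optimised path starts from an H8-C8 distance of 1.10 Å at the reactant end of the path and reaches an H8-C8 distance of 1.47 Å at the transition state. The forecast of 1.40 Å for H8-C8 proved 0.07 Å too short, which counts as a hit.

B: And the bond that forms?

A: On the product side the path ends at an H8-C3 distance of 1.11 Å at the product end of the path, and the saddle region holds an H8-C3 distance of 1.41 Å at the transition state. The forecast of 1.42 Å for H8-C3 proved 0.01 Å too long, which counts as a hit.

B: Set the two side by side.

A: H8-C8 at the transition state, 1.47 Å, is longer than H8-C3, 1.41 Å.

B: How far has each bond come?

A: By bond order is meant the Wiberg bond order in the IAO basis, by charge the IAO charge, at B3LYP-D3(BJ)/def2-SVP. The computed structure has a bond order of 0.47 for H8-C3 at the transition state and a bond order of 0.43 for H8-C8. The carbon chain has a bond order of 1.42 for C8-C2 and a bond order of 1.45 for C9-C1. Beside them stand a bond order of 1.39 for C2-C9 and a bond order of 1.28 for C1-C3.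

B: What do the atoms at the two ends of the shift carry?

A: C8 carries a charge of -0.39 e on C8 at the reactant end of the path, then a charge of -0.32 e on C8 at the transition state. C3 carries a charge of 0.08 e on C3 at the reactant end of the path, then a charge of 0.01 e on C3 at the transition state.

B: Back to the two bonds to hydrogen. Where do they stand on the way to the product?

A: H8-C3 has covered 51% of the way to its product bond order, and H8-C8 has covered 55% of the way to its product bond order. At the transition state, H8-C8 and H8-C3 are about equally far along, and along the path the bonds change in one stage. On average the two forming and breaking bonds stand at 53% of their change in bond order at the transition state. The blind forecast that the transition state would be central holds: this is a central transition state.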